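`COC(=O)[C@@:9]12C[C@@H](c3cccs3)[C@@H:7]([CH:8]=[CH:5]1)[O:1][C:4]2=O`

The bridgehead carbon C9 carries the ester group and a ring methylene, and it is bonded to the carbonyl carbon C4 of the lactone bridge. C7 carries the bridge oxygen O1 and the alkene carbon C8, and the ring carbon next to C7 bears the thienyl group. C8 is joined by a double bond to C5, and C5 is bonded to C9. The reaction as drawn is `COC(=O)[C@@:9]12C[C@@H](c3cccs3)[C@@H:7]([CH:8]=[CH:5]1)[O:1][C:4]2=O>>COC(=O)[C:9]1=[CH:5][CH:8]=[CH:7][C@H](c2cccs2)C1.O=[C:4]=[O:1]`. The step drawn here, read from left to right, is a retro-Diels-Alder loss of carbon dioxide from the bicyclic adduct of a 2-pyrone and an alkene. C9-C4 and C7-O1 break, and C4 and O1 leave with the carbonyl oxygen as carbon dioxide, `O=C=O`, with `COC(=O)[C:9]1=[CH:5][CH:8]=[CH:7][C@H](c2cccs2)C1` remaining. In the drawing, C9-C5 rises to a double bond, C8-C7 rises to a double bond, C4-O1 rises to a double bond and C5-C8 drops to a single bond.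

The forecaster reasoned that both breaking bonds belonged to the two-atom bridge, and it concluded that the step should pass through one transition state in a single stage with no intermediate. The two bonds should break out of step. The forecaster reasoned that C7-O1 was the weaker bond and would stretch first. O1 should be able to hold negative charge on its way into the carbon dioxide, and C7 should gain allyl character from the neighbouring double bond. The forecaster expected C9-C4 to lag, since it judged this bond the stronger one, at a quaternary carbon. The forecaster reasoned that the bonds would have to loosen before the conjugated diene and the free carbon dioxide paid back the cost, and it guessed a figure for the barrier from that. The forecaster expected the gain from the diene and the free carbon dioxide to be offset by the two bonds lost, so the transition state should lie midway between reactant and products.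

Now to the path: what follows is electronic energy at B3LYP-D3(BJ)/def2-SVP in the gas phase wherever nothing else is named, with each barrier counted from the minimum at the reactant end of the path. The bond orders are of Wiberg's kind, in the IAO basis and the charges are IAO charges. How many stages does the path run through? The blind forecast that the path would run in one stage holds: the path has a single stage. Attention now goes to C9-C4 and C7-O1. 49% into the stretch of the path in which the bonds change, the electronic energy at B3LYP-D3(BJ)/def2-SVP in the gas phase stands at 29.0 kcal/mol above the minimum at the reactant end of the path; C9-C4 is 1.82 Å long (bond order 0.56), C7-O1 is 2.12 Å long (0.30). Where does the transition state lie? The transition state lies at 51% of the stretch of the path in which the bonds change. The blind forecast that the transition state would be central holds: judged by how far the bond changes have come at the transition state, 54% on average (under 40% early, over 60% late), the transition state is central; the per cent of the stretch says where it lies on the way, which is another measure.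

How high is that transition state? The calculation gives a barrier in electronic energy above the minimum at the reactant end of the path at ωB97M-V/def2-TZVP//B3LYP-D3(BJ)/def2-SVP in the gas phase that comes to 36.0 kcal/mol. The path itself carries a barrier in electronic energy above the minimum at the reactant end of the path at B3LYP-D3(BJ)/def2-SVP in the gas phase that comes to 29.1 kcal/mol. The blind forecast of 28.0 kcal/mol for the barrier in electronic energy above the minimum at the reactant end of the path at B3LYP-D3(BJ)/def2-SVP in the gas phase lies 1.1 kcal/mol under the calculated value and counts as a hit.

Do C7-O1 and C9-C4 change together or one after the other? C7-O1 is half changed at 38% of the stretch of the path in which the bonds change, and C9-C4 is half changed at 57% of that stretch. At the transition state, C7-O1 is further along than C9-C4. The blind forecast that C7-O1 would change before C9-C4 along the path holds: along the path C7-O1 changes before C9-C4.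

The next look goes to C9-C4 and C7-O1 once more. 97% into the stretch of the path in which the bonds change, the electronic energy at B3LYP-D3(BJ)/def2-SVP in the gas phase stands at 9.1 kcal/mol above the minimum at the reactant end of the path; C9-C4 is 2.39 Å long (bond order 0.08), C7-O1 is 2.42 Å long (0.03). The point at 97% of that stretch is not the path's end: its energy stands 22.5 kcal/mol above the minimum at the product end of the path. The step has a reaction energy of -13.4 kcal/mol in electronic energy between the minima at the two ends of the path at B3LYP-D3(BJ)/def2-SVP in the gas phase.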